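The groups at the reacting atoms can be read from the step as drawn, `C/[CH:8]=[N+:1](/C)[O-:3].N#CC[N:7]=[CH2:9]>>C[C@H:8]1[N:1](C)[O:3][N:7](CC#N)[CH2:9]1`. As drawn, from left to right, this step is a 1,3-dipolar cycloaddition of a nitrone to an imine. This way round is one of two ways in which these two partners could add; calculation alone does not settle which way such partners take in an experiment. In the nitrone, C8 bears a methyl group and one hydrogen and is doubly bonded to N1. N1 carries a methyl group of its own and is singly bonded to O3, with a positive formal charge on N1 and a negative formal charge on O3. In the imine, N7 is doubly bonded to the methylene carbon C9 and bears a cyanomethyl group, in which a methylene carbon links the cyano group to N7. C9 carries two hydrogens and no other group. The product is a neutral, saturated ring of five atoms, in the sequence C8, N1, O3, N7, C9. Two bonds form: C8-C9 joins the two carbon atoms of the partners, and O3-N7 joins the oxygen of the nitrone to the nitrogen of the imine. C8-N1 drops to a single bond, and C9-N7 drops to a single bond. The formal charges on N1 and O3 are gone in the product. C8 is a stereocentre there, bonded to hydrogen, the methyl group, N1 and C9, and it is drawn as one configuration. A reaction energy is the difference between the separate, relaxed molecules of the two sides; electronic energies in the gas phase are used throughout; both levels are run on one set of geometries, from B3LYP-D3(BJ)/def2-SVP. This step's reaction energy reads 8.4 kcal/mol at B3LYP/def2-SVP and 1.6 kcal/mol at B3LYP-D3(BJ)/def2-SVP: a shift of -6.8 kcal/mol. For this class (73 counted steps), shifts run from -8.5 kcal/mol to -6.2 kcal/mol in eight cases of ten, with a median of -7.5 kcal/mol; not among those counted, this step lies inside that span. Given a further step of the class, the class's rule gives that step's reaction energy at B3LYP-D3(BJ)/def2-SVP as the one at B3LYP/def2-SVP less 7.5 kcal/mol, with a margin of 1.3 kcal/mol, that span's farthest reach from its median; the margin is on the shift between the two levels alone, not on how accurate either level is. This step by the rule: 8.4 kcal/mol less 7.5 kcal/mol comes to 0.9 kcal/mol; the value computed at B3LYP-D3(BJ)/def2-SVP is 1.6 kcal/mol, a gap of 0.7 kcal/mol, inside the margin.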